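Start with the drawing: `O=[C:9]=[C:5](F)F.COC(OC)[C:8]#[CH:2]>>COC(OC)[C:8]1=[CH:2][C:5](F)(F)[C:9]1=O`. Partner A is `O=[C:9]=[C:5](F)F`, which bears C5 and C9, and partner B is `[CH:2]#[C:8]C(OC)OC`, which bears C2 and C8. C5 carries two fluorine atoms, and its neighbour C9 carries the oxygen of the carbonyl group. At the end of the alkyne, C2 carries a single hydrogen, while C8 carries a carbon bearing two methoxy groups. As drawn, from left to right, this step is a [2+2] cycloaddition of a ketene with an alkyne to a cyclobutenone.

What has to change? Two bonds form, C5-C2 and C9-C8. C5-C9 drops to a single bond. C8-C2 is drawn triple in partner B and double in the product. The product is drawn with a four-membered ring.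

Now you have questions to put. Do the two new bonds grow in step, or does one run ahead? Which way does charge move? How high is the climb, and where does it end?

Take the distances first. The optimised saddle point shows C5-C2 at 2.81 Å and C9-C8 at 1.95 Å at the transition state. By bond order is meant the Wiberg bond order in the IAO basis, by charge the IAO charge, at B3LYP-D3(BJ)/def2-SVP. With that settled, how far has each new bond come? The bond order of C5-C2 at the transition state, 0.10, is smaller than that of C9-C8, 0.34. On average the two forming bonds stand at 22% of their change in bond order at the transition state. Which one moves first, then? Along the path C9-C8 changes before C5-C2. Is there an intermediate on the way? The path runs in two stages through a single transition state, with no minimum between them. And where on the path does the saddle point stand? This is an early transition state.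

Which way does charge move between the partners? Partner A has taken up 0.18 e of charge at the transition state. Turn to the frontier orbitals, and you find that the gap from the HOMO of partner A to the LUMO of partner B at B3LYP-D3(BJ)/def2-SVP, 7.3 eV, is larger than the gap from the HOMO of partner B to the LUMO of partner A at B3LYP-D3(BJ)/def2-SVP, 4.7 eV.

Now for the energies. Here the level is M06-2X/def2-TZVP//B3LYP-D3(BJ)/def2-SVP in the gas phase, energies are told in free energy (low modes after Grimme, 1 M) and a barrier is measured from the complex of the two partners, save where something else is named. What does it cost to bend each partner into shape? The electronic distortion energy of partner A at B3LYP-D3(BJ)/def2-SVP in the gas phase, 13.6 kcal/mol, is larger than that of partner B, 3.2 kcal/mol. How high is the barrier, then? The calculation gives a 14.0 kcal/mol barrier above the complex of the two partners, in free energy (low modes after Grimme, 1 M) at M06-2X/def2-TZVP//B3LYP-D3(BJ)/def2-SVP in the gas phase. And where does the step end? It closes with a -59.5 kcal/mol reaction energy between the minima at the two ends of the path, in free energy (low modes after Grimme, 1 M) at M06-2X/def2-TZVP//B3LYP-D3(BJ)/def2-SVP in the gas phase.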